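One position varies in this series: the group on the methylene carbon bound to sulfur. Four groups are tried there: 2-fluorophenyl, 4-methoxyphenyl, methoxymethyl and 2-methoxyphenyl. I want the reaction in front of me, so I write one member out: `C[Si-:3](C)[S@@H+:6]Cc1ccccc1F>>C[SiH:3](C)[S:6]Cc1ccccc1F`.

Let me read it. Silicon is Si3, and it bears two methyl groups. Sulfur is S6, bonded to Si3, to H6 and to the methylene carbon. The reactant has a formal minus on Si3 and a formal plus on S6. The product has neither charge. So one hydrogen moves between two neighbouring atoms. I commit to the drawn change: Si3-H6 forms, S6-H6 breaks. All four members share this, and the labels Si3, S6 and H6 carry over to each of them.

Now the differences. The other three reactants are `COc1ccc(C[SH+:6][Si-:3](C)C)cc1`, `COCC[SH+:6][Si-:3](C)C` and `COc1ccccc1C[SH+:6][Si-:3](C)C`. I look only at what hangs on the methylene carbon. Three members have a benzene ring bound directly to that carbon. The methoxymethyl member has a chain there instead: a second methylene carbon, then the oxygen of a methoxy group. Among the ring members, 2-fluorophenyl and 2-methoxyphenyl bear their substituent on the ring carbon next to the attachment. In 4-methoxyphenyl the substituent stands opposite the attachment. There is a second way to sort them. Three members carry a methoxy group, and one carries fluorine. In every member the methylene carbon stands between the varied group and S6.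

That gives me questions. How high is the barrier for each group? Do the two members with a substituent next to the attachment stand together? Do the three methoxy members stand together? Does the chain stand apart from the rings? I leave these open and go to the numbers.

I need a convention for the energies, and what follows is electronic energy at ωB97M-V/def2-TZVP on geometries from B3LYP-D3(BJ)/def2-SVP in the gas phase, with each barrier counted from the reactant at its lowest located minimum, wherever nothing else is named. The four saddle points stand, in rising order of the barrier in electronic energy above the reactant at its lowest located minimum at ωB97M-V/def2-TZVP//B3LYP-D3(BJ)/def2-SVP in the gas phase: the 2-fluorophenyl member, 13.3 kcal/mol; the methoxymethyl member, 15.0 kcal/mol, and the 4-methoxyphenyl member, 15.1 kcal/mol, and the 2-methoxyphenyl member, 15.3 kcal/mol, about the same. Across the series the calculation finds a range of 2.0 kcal/mol between the lowest and the highest value of the barrier in electronic energy above the reactant at its lowest located minimum at ωB97M-V/def2-TZVP//B3LYP-D3(BJ)/def2-SVP in the gas phase in the series.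

That settles the barriers. I take one other quantity at a time, beginning with the energy of the whole shift. How much does each group carry from reactant to product? I begin with a reaction energy for the 2-fluorophenyl member of -56.0 kcal/mol in electronic energy between the reactant and the product, each at its lowest located minimum at ωB97M-V/def2-TZVP//B3LYP-D3(BJ)/def2-SVP in the gas phase. Next stands a reaction energy for the 4-methoxyphenyl member of -55.1 kcal/mol in electronic energy between the reactant and the product, each at its lowest located minimum at ωB97M-V/def2-TZVP//B3LYP-D3(BJ)/def2-SVP in the gas phase. Then comes a reaction energy for the methoxymethyl member of -53.2 kcal/mol in electronic energy between the reactant and the product, each at its lowest located minimum at ωB97M-V/def2-TZVP//B3LYP-D3(BJ)/def2-SVP in the gas phase. I close this round with a reaction energy for the 2-methoxyphenyl member of -54.3 kcal/mol in electronic energy between the reactant and the product, each at its lowest located minimum at ωB97M-V/def2-TZVP//B3LYP-D3(BJ)/def2-SVP in the gas phase.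

Now the geometry of the saddle point, one bond at a time. How long is the forming bond? In rising order of the length of Si3-H6 at the transition state: the 2-methoxyphenyl member, 1.67 Å; the 2-fluorophenyl member, 1.71 Å, and the 4-methoxyphenyl member, 1.71 Å, and the methoxymethyl member, 1.71 Å, about the same. And the breaking bond? In rising order of the length of S6-H6 at the transition state: the 2-fluorophenyl member, 1.59 Å, and the 4-methoxyphenyl member, 1.59 Å, and the methoxymethyl member, 1.60 Å, about the same; the 2-methoxyphenyl member, 1.64 Å.

Lengths are one measure of progress. Bond orders are another, and I turn to them now: the bond orders are of Wiberg's kind, in the IAO basis, at B3LYP-D3(BJ)/def2-SVP. How far has each member come, and does one of the two bonds run ahead? On average the two forming and breaking bonds stand at 53% of their change in bond order at the transition state of the 2-fluorophenyl member, and Si3-H6 and S6-H6 are about equally far along at the transition state of the 2-fluorophenyl member. Then on average the two forming and breaking bonds stand at 53% of their change in bond order at the transition state of the 4-methoxyphenyl member; Si3-H6 and S6-H6 are about equally far along at the transition state of the 4-methoxyphenyl member. For the chain, on average the two forming and breaking bonds stand at 54% of their change in bond order at the transition state of the methoxymethyl member, and at the transition state of the methoxymethyl member, Si3-H6 and S6-H6 are about equally far along. Finally, on average the two forming and breaking bonds stand at 58% of their change in bond order at the transition state of the 2-methoxyphenyl member; at the transition state of the 2-methoxyphenyl member, Si3-H6 and S6-H6 are about equally far along.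

One number remains for each group: how evenly do the bonds change? I read a synchronicity of 0.99 at the transition state of the 2-fluorophenyl member and a synchronicity of 0.99 at the transition state of the 4-methoxyphenyl member. The remaining two carry a synchronicity of 0.99 at the transition state of the methoxymethyl member and a synchronicity of 0.99 at the transition state of the 2-methoxyphenyl member. And where on the path does the saddle point stand? The transition state is central in all four members.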